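Which groups sit on the reacting atoms of `c1coc([CH2:6][C:7][Cl:4])c1>>c1coc(/[CH:6]=[CH:7]\[Cl:4])c1`? On C6 stands a furan ring, joined through the ring carbon next to the ring oxygen, and on C7 stands a chlorine, Cl4. As drawn, from left to right, this step is a 1,2-shift of hydrogen in a singlet carbene.

What is the reactant? The furan ring is a five-membered ring of four carbons and one oxygen. In `[Cl:4][C:7][CH2:6]c1ccco1`, C6 is a methylene carbon: it carries the ring, C7, H6 and a second hydrogen that has no label. C7 is the carbene carbon, with two neighbours, C6 and Cl4, and no hydrogen of its own. No formal charge is drawn on any atom.

Which bonds change between the two structures? The H6-C6 bond breaks and the H6-C7 bond forms, and H6 passes from C6 to the adjacent carbon. The C6-C7 bond, drawn single in the reactant, rises to a double bond. That makes one bond formed and one broken between the named atoms. The unnamed hydrogen stays on C6, and the furan ring is drawn alike on both sides of the arrow.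

What is new in the product? In `[Cl:4]/[CH:7]=[CH:6]\c1ccco1`, an alkene, C6 and C7 share a double bond. C6 bears the furan ring and one hydrogen; C7 bears Cl4 and the former H6. The double bond is drawn with Cl4 and the furan ring on the same side.

Barriers from the reactant at its lowest located minimum, in electronic energy, in the gas phase, on geometries optimised at B3LYP-D3(BJ)/def2-SVP. This step's barrier reads 6.4 kcal/mol at B3LYP-D3(BJ)/def2-SVP and 8.0 kcal/mol at ωB97M-V/def2-TZVP, a move by +1.6 kcal/mol. That move has a median of +0.8 kcal/mol in its class (117 steps computed alike) and runs from -0.7 kcal/mol to +2.2 kcal/mol in eight of ten: this step lies inside that span. A next step of this class computed alike: its barrier at B3LYP-D3(BJ)/def2-SVP plus the class's median, give or take 1.5 kcal/mol, is what to expect at ωB97M-V/def2-TZVP: it held in eight of ten or more of these steps. This step's own sum, 7.2 kcal/mol, misses its barrier at ωB97M-V/def2-TZVP by 0.8 kcal/mol: within the allowance; with nothing added the two barriers lie 1.6 kcal/mol apart; this step is one of the 117 steps counted.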